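I start with what is drawn. The reactant is `Oc1c[cH:6][nH:5][c:9]1[NH2:8]`, a five-membered ring with one ring nitrogen, N5. N5 carries its own hydrogen. On one side of N5 sits C6, a ring carbon with one hydrogen. On the other side sits C9, which holds the exocyclic amino group N8. The ring carbon next to C9 carries a hydroxyl group. H8 is one of the hydrogens on N8.

Now the product, `OC1=C[CH-:6][NH2+:5][C:9]1=[NH:8]`. H8 has moved. The N8-H8 bond breaks. The N5-H8 bond forms. N5 then holds two hydrogens and a positive formal charge. C6 is drawn with a negative formal charge. N8-C9 rises to a double bond, so the amino group is drawn as an imine. The hydroxyl group stays where it was.

How does H8 get across? N8 and N5 are both bonded to C9. At the saddle point the reacting atoms H8, N8, C9 and N5 form a ring of four atoms.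

I need a convention before any energy: barriers are counted from the minimum at the reactant end of the path; unless something else is named they are given in electronic energy, in the gas phase, at B3LYP-D3(BJ)/def2-SVP. That is also the level at which the saddle point and the minima on both sides were optimised. Every other level is a single point on those geometries.

How high is the climb at the geometry's own level? The calculation gives a barrier of 80.6 kcal/mol in electronic energy above the minimum at the reactant end of the path at B3LYP-D3(BJ)/def2-SVP in the gas phase. Where does the path end? The calculation gives a reaction energy of 52.9 kcal/mol in electronic energy between the minima at the two ends of the path at B3LYP-D3(BJ)/def2-SVP in the gas phase.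

Next question: what does the same functional give with the dispersion term left out? For the climb the calculation gives a barrier of 81.1 kcal/mol in electronic energy above the minimum at the reactant end of the path at B3LYP/def2-SVP//B3LYP-D3(BJ)/def2-SVP in the gas phase. As for the difference, at B3LYP-D3(BJ)/def2-SVP, in electronic energy, the D3(BJ) dispersion term moves the barrier, counted from the minimum at the reactant end of the path, by 0.5 kcal/mol, which counts as about the same. For the two ends of the path I find a reaction energy of 53.6 kcal/mol in electronic energy between the minima at the two ends of the path at B3LYP/def2-SVP//B3LYP-D3(BJ)/def2-SVP in the gas phase.

Then I change functional and basis set. How far does the number move now? The calculation gives a barrier of 82.0 kcal/mol in electronic energy above the minimum at the reactant end of the path at M06-2X/def2-TZVP//B3LYP-D3(BJ)/def2-SVP in the gas phase. Set against the geometry's own level, going from B3LYP-D3(BJ)/def2-SVP to M06-2X/def2-TZVP//B3LYP-D3(BJ)/def2-SVP, in electronic energy in the gas phase, raises the barrier, counted from the minimum at the reactant end of the path, by 1.4 kcal/mol. What remains is the product side, where the calculation gives a reaction energy of 53.1 kcal/mol in electronic energy between the minima at the two ends of the path at M06-2X/def2-TZVP//B3LYP-D3(BJ)/def2-SVP in the gas phase.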